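A: How high is the barrier for `C/C=C/C1=CC2=C(CO1)C(=O)[C@:1]([CH3:5])([O:4][C:8](C)=[O:7])[C@H](OC(=O)c1c(C)cc(O)cc1O)C2>>C/C=C/C1=CC2=C(CO1)C(=O)[C:1](=[CH2:5])[C@H](OC(=O)c1c(C)cc(O)cc1O)C2.C[C:8](=[O:4])[OH:7]`?

B: Read the drawing before any energy. What kind of step is this?

A: As drawn, the step is a loss of acetic acid from an acetate.

B: Which bonds does that involve?

A: Two bonds break, C1-O4 and C5-H5, and one forms, O7-H5. Beyond those, C1-C5 becomes double, O4-C8 turns into a double bond, and C8-O7 turns into a single bond. The drawing shows no formal charges on either side.

B: What sits on and around the reacting atoms?

A: C1 is a ring carbon. It carries the acetate through O4 and the methyl group C5, and H5 is one of the three hydrogens on C5. The ring neighbours of C1 are the ketone carbon and a carbon bearing a second ester group. No bond of that second ester group changes in the drawing. O7 is the carbonyl oxygen of the acetate, bonded to C8.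

B: So the acid gets its hydrogen from C5, on O7, and O4 becomes the carbonyl oxygen of the acid?

A: Yes, and in the other product C5 is a methylene end, double-bonded to C1 beside the ketone carbon.

B: How long are the reacting bonds at the saddle point?

A: Two of them stand in the left-hand molecule, with a C1-O4 length of 1.46 Å in the path's first minimum and C5-H5 measuring 1.08 Å at the start of the path. Against that, the computed geometry has 1.35 Å for O7-H5 and 2.06 Å for C1-O4 and 1.28 Å for C5-H5 in the transition structure. The acetic acid molecule has O7-H5 at 0.98 Å at the path's product end.

B: What bond orders go with those lengths?

A: Here GFN2-xTB supplied the Wiberg bond orders. Around H5 the calculation finds a C5-H5 bond order of 0.48 in the transition structure beside an O7-H5 bond order of 0.32.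

B: And at C1?

A: C1 shows a C1-O4 bond order of 0.27 next to a C1-C5 bond order of 1.38.

B: What of the two carbon-oxygen bonds at C8?

A: Those come to an O4-C8 bond order of 1.47 and a C8-O7 bond order of 1.44.

B: Back to your opening question, then. How high is it?

A: The neural network potential OrbMol v2 yielded the coordinates and energies. The potential mimics ωB97M-V in def2-TZVPD. A small network trained on related steps at the potential's target DFT level corrected the electronic energies. The zero is the minimum at the start of the path, with gas-phase free energy (low modes after Grimme, at 298 K and 1 atm). This step has a 38.5 kcal/mol barrier. The barrier comes from one initial conformer.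

B: And where does it finish?

A: The step closes with a reaction energy of 3.3 kcal/mol from start to end of the path, where the products lie together as one complex. The correction enters the electronic energy only, and the thermal terms are the potential's own.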